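The question: how high is the barrier of this step, and which number does that word stand for? As drawn in `C[Se@:3](=[O:5])[C@:2]1(Cc2ccccc2)CC[CH2:4]1>>C[Se:3][OH:5].c1ccc(C[C:2]2=[CH:4]CC2)cc1`, Se3 carries a methyl group and the oxygen O5, and it sits on C2. C2 is a carbon of a four-membered ring and also bears a benzyl group. C4, its neighbour in that ring, bears H4. H4-O5 forms, while H4-C4 and C2-Se3 break, C4-C2 rises to a double bond, and Se3-O5 drops to a single bond. The products are `C[Se:3][OH:5]`, with the former H4 now on O5, and `C1=C(Cc2ccccc2)CC1`. The step drawn here, read from left to right, is a selenoxide syn elimination.

From the structures one would expect O5 to act as a strong internal base and to take H4 with ease. The forecaster reasoned that C4, C2, Se3 and O5 would lie close enough for little distortion. Loss of selenium from the quaternary carbon C2 should help both the barrier and the reaction energy. Against this, the double bond inside a four-membered ring should cost extra energy. The forecaster concluded that the barrier would stand above those of unconstrained systems and that the reaction would run downhill. It reasoned that the strong oxygen-hydrogen bond would be partly offset by the cost of the small ring.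

A barrier needs a convention before it has a value. Unless something else is named, barriers are counted from the reactant at its lowest located minimum and given in electronic energy, in the gas phase, at ωB97M-V/def2-TZVP//B3LYP-D3(BJ)/def2-SVP. The calculation arrives at a barrier that comes to 27.4 kcal/mol in electronic energy above the reactant at its lowest located minimum at ωB97M-V/def2-TZVP//B3LYP-D3(BJ)/def2-SVP in the gas phase. The blind forecast of 21.0 kcal/mol for the barrier in electronic energy above the reactant at its lowest located minimum at ωB97M-V/def2-TZVP//B3LYP-D3(BJ)/def2-SVP in the gas phase was 6.4 kcal/mol too low.

What does the kind of energy do to that value? The zero-point correction leaves a barrier that comes to 23.5 kcal/mol in electronic energy with zero-point energy above the reactant at its lowest located minimum at ωB97M-V/def2-TZVP//B3LYP-D3(BJ)/def2-SVP in the gas phase. Passing to enthalpy brings a barrier that comes to 23.5 kcal/mol in enthalpy above the reactant at its lowest located minimum at ωB97M-V/def2-TZVP//B3LYP-D3(BJ)/def2-SVP in the gas phase. The harmonic free energy stands as a barrier that comes to 23.4 kcal/mol in free energy (harmonic, 1 atm) above the reactant at its lowest located minimum at ωB97M-V/def2-TZVP//B3LYP-D3(BJ)/def2-SVP in the gas phase. The treatment of the low modes leads to a barrier that comes to 23.5 kcal/mol in free energy (low modes after Grimme, 1 atm) above the reactant at its lowest located minimum at ωB97M-V/def2-TZVP//B3LYP-D3(BJ)/def2-SVP in the gas phase. The standard state is the fixed pressure or concentration of each species to which a free energy is referred. On that footing, the harmonic treatment comes to a barrier that comes to 23.4 kcal/mol in free energy (harmonic, 1 M) above the reactant at its lowest located minimum at ωB97M-V/def2-TZVP//B3LYP-D3(BJ)/def2-SVP in the gas phase. The low-mode treatment, on the same footing, comes to a barrier that comes to 23.5 kcal/mol in free energy (low modes after Grimme, 1 M) above the reactant at its lowest located minimum at ωB97M-V/def2-TZVP//B3LYP-D3(BJ)/def2-SVP in the gas phase.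

Where the count begins is a separate choice. Taken from the minimum at the end of the path, the count reaches a barrier that comes to 26.9 kcal/mol in electronic energy above the minimum at the reactant end of the path at ωB97M-V/def2-TZVP//B3LYP-D3(BJ)/def2-SVP in the gas phase.

Where does the step lead? The path has a reaction energy of -3.7 kcal/mol in electronic energy between the minima at the two ends of the path at B3LYP-D3(BJ)/def2-SVP in the gas phase. The same path has a reaction energy of -1.1 kcal/mol in electronic energy between the minima at the two ends of the path at ωB97M-V/def2-TZVP//B3LYP-D3(BJ)/def2-SVP in the gas phase. The step has a reaction energy of 6.5 kcal/mol in electronic energy between the separate, relaxed molecules of the two sides at ωB97M-V/def2-TZVP//B3LYP-D3(BJ)/def2-SVP in the gas phase. The blind forecast of -8.0 kcal/mol for the reaction energy in electronic energy between the separate, relaxed molecules of the two sides at ωB97M-V/def2-TZVP//B3LYP-D3(BJ)/def2-SVP in the gas phase was 14.5 kcal/mol too low.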